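`COC(=O)c1ccc([C:8]2=[C:5](Cl)[CH2:9][O:2][C:6](=O)[CH2:7]2)cc1`

The ring atom C8 carries a benzene ring with a methyl ester group in the para position, and its neighbour C5 carries a chlorine atom: `COC(=O)c1ccc([C:8]2=[C:5](Cl)[CH2:9][O:2][C:6](=O)[CH2:7]2)cc1>>COC(=O)c1ccc([C:8]([C:5](Cl)=[CH2:9])=[CH2:7])cc1.O=[C:6]=[O:2]`. C8 and C5 are joined by the double bond of a lactone ring. The ring of the reactant has six members. Going round it from C8, the atoms are C5, C9, O2, C6 and C7, and C6 also carries the carbonyl oxygen. C9 is a methylene group next to C5 and O2, and C7 is a methylene group next to C8 and C6. On the right of the arrow, C7 and C9 are the terminal methylene carbons of a diene, while C6 and O2 have left the ring as part of carbon dioxide. Reading the two sides against each other gives the bond changes. C7-C6 breaks, and C9-O2 breaks. C7-C8 rises to a double bond. C5-C9 rises to a double bond. O2-C6 rises to a double bond. C8-C5 drops to a single bond. The step drawn here, read from left to right, is a retro-hetero-Diels-Alder loss of carbon dioxide from a 3,6-dihydro-2-pyranone to a diene.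

From the structures alone, the forecaster reasoned that this step would run in one stage through a single transition state with no intermediate. The forecaster judged the two breaking bonds to be unequal. It reasoned that C9-O2 would be the weaker bond, as a carbon-oxygen single bond of an ester. It argued that the oxygen could accommodate the developing negative character. The stronger carbon-carbon bond C7-C6 was expected to lag behind C9-O2 within the same event. The forecaster thought that the reaction would be close to thermoneutral or mildly uphill in electronic energy. It concluded that the transition state should lie roughly midway between reactant and product. The forecaster assumed that the chlorine and the aryl group would act mainly by stabilizing the product diene through conjugation. It expected them to lower the barrier somewhat and to leave the mechanism unchanged. The forecaster argued that a thermal loss of carbon dioxide of this type would need considerable heating. From that heating it inferred a figure for the barrier.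

The path can now be followed from the reactant end to the product end, with C7-C6 and C9-O2 as the two bonds to watch. The level is B3LYP-D3(BJ)/def2-SVP in the gas phase and the energies are given in electronic energy, unless something else is named; a barrier is counted from the minimum at the reactant end of the path. The bond orders are of Wiberg's kind, in the IAO basis. Where do the two breaking ring bonds stand low on the climb? 3% into the stretch of the path in which the bonds change, the electronic energy at B3LYP-D3(BJ)/def2-SVP in the gas phase stands at 13.3 kcal/mol above the minimum at the reactant end of the path; C7-C6 is 1.52 Å long (bond order 0.94), C9-O2 is 1.61 Å long (0.84). The eye then moves to the top of the energy profile. How far along the path does that maximum lie? The transition state lies at 52% of the stretch of the path in which the bonds change. The blind forecast that the transition state would be central holds: judged by how far the bond changes have come, the transition state is central. The climb to that saddle point comes out as a 39.4 kcal/mol barrier in electronic energy above the minimum at the reactant end of the path at B3LYP-D3(BJ)/def2-SVP in the gas phase. Beside it stands a 45.7 kcal/mol barrier in electronic energy above the minimum at the reactant end of the path at ωB97M-V/def2-TZVP//B3LYP-D3(BJ)/def2-SVP in the gas phase. For the size of the climb, the blind forecast of 36.0 kcal/mol for the barrier in electronic energy above the minimum at the reactant end of the path at B3LYP-D3(BJ)/def2-SVP in the gas phase was 3.4 kcal/mol too low.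

Attention then turns to the two ring bonds measured against each other. Which of them moves ahead of the other? C9-O2 reaches half of its change at 39% of the stretch of the path in which the bonds change, and C7-C6 reaches half of its change at 63% of that stretch. At the transition state, C7-C6 is less advanced than C9-O2. Concerning the sequence, the blind forecast that C9-O2 would change before C7-C6 along the path holds: along the path C7-C6 lags behind C9-O2. How many stages does the path pass through? The forecast that the path would run in one stage holds: along the path the bonds change in one stage. Beyond the saddle point, the same two ring bonds are worth one more look, at the other side of the stretch. 97% into the stretch of the path in which the bonds change, the electronic energy at B3LYP-D3(BJ)/def2-SVP in the gas phase stands at 18.7 kcal/mol above the minimum at the reactant end of the path; C7-C6 is 2.32 Å long (bond order 0.09), C9-O2 is 2.52 Å long (0.02). At 97% of that stretch the path is not yet at its end: the energy there lies 20.7 kcal/mol above the minimum at the product end of the path. The step has a -2.0 kcal/mol reaction energy in electronic energy between the minima at the two ends of the path at B3LYP-D3(BJ)/def2-SVP in the gas phase.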